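The bonds to be made and broken are named by the atom labels of the reaction `C1C[N+:5]([O-:3])=[CH:4]C1.C[N:1]=[CH2:6]>>C[N:1]1[O:3][N:5]2CCC[C@H:4]2[CH2:6]1`. The step drawn here, read from left to right, is a 1,3-dipolar cycloaddition of a nitrone to an imine. This way round is one of two ways in which these two partners could add; calculation alone does not settle which way such partners take in an experiment. On the left stands the cyclic nitrone `[O-:3][N+:5]1=[CH:4]CCC1`, a five-membered ring in which N5 carries a formal positive charge, O3 carries a formal negative charge, and C4, with one hydrogen, is double-bonded to N5. Its partner is the imine `[CH2:6]=[N:1]C`, with a methyl group on N1 and a methylene end at C6, double-bonded to N1. On the right stands one neutral bicyclic molecule, `C[N:1]1[CH2:6][C@@H:4]2CCC[N:5]2[O:3]1`. C4-C6 forms, and O3-N1 forms. C4-N5 drops to a single bond, and C6-N1 drops to a single bond; no two bonded atoms part. The new five-membered ring runs through N1, O3, N5, C4 and C6, and it shares C4 and N5 with the original ring. C4 is a stereocentre in the product, drawn as one enantiomer. The geometries come from B3LYP-D3(BJ)/def2-SVP and stay the same at both levels; reaction energies are differences between the separate, relaxed molecules of the two sides; all energies are electronic energies in the gas phase. This step's reaction energy is 1.2 kcal/mol at B3LYP-D3(BJ)/def2-SVP and -2.8 kcal/mol at ωB97M-V/def2-TZVP; that is a shift of -4.0 kcal/mol; the two levels give the reaction energy opposite signs. Among the 73 steps counted for this class, the median shift is -2.9 kcal/mol and eight of ten fall between -5.4 kcal/mol and -1.5 kcal/mol; this step is not among those counted; it lies inside that span. For a further step in this class, the reaction energy at ωB97M-V/def2-TZVP is estimated as the one at B3LYP-D3(BJ)/def2-SVP less 2.9 kcal/mol, usually to within 2.5 kcal/mol, that span's farthest reach from its median; what the margin covers is the shift's spread among the counted steps, not the error of either level. This step by the rule: 1.2 kcal/mol less 2.9 kcal/mol comes to -1.7 kcal/mol, against -2.8 kcal/mol at ωB97M-V/def2-TZVP; the difference, 1.1 kcal/mol, is inside the margin.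

How often such an estimate holds was counted on some computed cases of the class; for further cases it may hold less often.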